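How far does the barrier of this step depend on the level of theory?

Start with what is drawn: `C[S@@:1](=[O:8])[C:5]1(c2cccnc2)CC[CH2:7]1>>C[S:1][OH:8].c1cncc([C:5]2=[CH:7]CC2)c1`. In the reactant, C5 is a carbon of a four-membered ring, and it carries two groups: a pyridine ring and the sulfur S1, which bears a methyl group and the oxygen O8. Next to C5 in the same ring stands C7, a ring carbon that holds H7. Reading across the arrow, the H7-C7 bond breaks, the C5-S1 bond breaks and the new H7-O8 bond forms, and C7-C5 rises to a double bond while S1-O8 drops to a single bond. The sulfur leaves in a small molecule that carries the methyl group and a hydroxyl group. The four-membered ring stays, with the pyridine ring still on C5. The step drawn here, read from left to right, is a sulfoxide syn elimination.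

The saddle point of this step and the minima on both sides were optimised at B3LYP-D3(BJ)/def2-SVP, and each other level is a single point on those structures. That leaves three open questions. What does going from the geometry's own level to each other level do to the barrier? How high is the barrier at each level? And what is the reaction energy at each?

One convention comes first: unless something else is named, barriers are counted from the reactant at its lowest located minimum and given in electronic energy, in the gas phase, at B3LYP-D3(BJ)/def2-SVP.

Two of the other levels keep the geometry's functional and swap the basis set. Turning to the first of them, set against B3LYP-D3(BJ)/def2-SVP, B3LYP-D3(BJ)/6-31G(d)//B3LYP-D3(BJ)/def2-SVP raises the barrier, counted from the reactant at its lowest located minimum, by 3.5 kcal/mol; both barriers are in electronic energy in the gas phase. For the second, set against B3LYP-D3(BJ)/def2-SVP, B3LYP-D3(BJ)/def2-TZVP//B3LYP-D3(BJ)/def2-SVP raises the barrier, counted from the reactant at its lowest located minimum, by 7.1 kcal/mol; both barriers are in electronic energy in the gas phase. The remaining two levels swap the functional as well. With the first of this pair, set against B3LYP-D3(BJ)/def2-SVP, M06-2X/def2-TZVP//B3LYP-D3(BJ)/def2-SVP raises the barrier, counted from the reactant at its lowest located minimum, by 13.2 kcal/mol; both barriers are in electronic energy in the gas phase. With the other, set against B3LYP-D3(BJ)/def2-SVP, ωB97M-V/def2-TZVP//B3LYP-D3(BJ)/def2-SVP raises the barrier, counted from the reactant at its lowest located minimum, by 15.0 kcal/mol; both barriers are in electronic energy in the gas phase.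

And the height of the saddle point itself, level by level? Here, keeping the structures of the saddle point and of the minima on both sides as B3LYP-D3(BJ)/def2-SVP gave them, the barrier in electronic energy above the reactant at its lowest located minimum in the gas phase is 22.4 kcal/mol at B3LYP-D3(BJ)/def2-SVP, 25.9 kcal/mol at B3LYP-D3(BJ)/6-31G(d), 29.5 kcal/mol at B3LYP-D3(BJ)/def2-TZVP, 35.6 kcal/mol at M06-2X/def2-TZVP and 37.4 kcal/mol at ωB97M-V/def2-TZVP.

Now the reaction energies, taken in the same order of levels. The geometry's own level gives a 14.9 kcal/mol reaction energy in electronic energy between the separate, relaxed molecules of the two sides at B3LYP-D3(BJ)/def2-SVP in the gas phase. Next comes an 18.4 kcal/mol reaction energy in electronic energy between the separate, relaxed molecules of the two sides at B3LYP-D3(BJ)/6-31G(d)//B3LYP-D3(BJ)/def2-SVP in the gas phase, and then a 20.4 kcal/mol reaction energy in electronic energy between the separate, relaxed molecules of the two sides at B3LYP-D3(BJ)/def2-TZVP//B3LYP-D3(BJ)/def2-SVP in the gas phase. The last two levels give a 19.0 kcal/mol reaction energy in electronic energy between the separate, relaxed molecules of the two sides at M06-2X/def2-TZVP//B3LYP-D3(BJ)/def2-SVP in the gas phase and a 21.7 kcal/mol reaction energy in electronic energy between the separate, relaxed molecules of the two sides at ωB97M-V/def2-TZVP//B3LYP-D3(BJ)/def2-SVP in the gas phase.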